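Which bonds have to be made and broken between the labelled atoms of `CC/[C:9]([CH+][CH:2]=[CH2:3])=[CH:8]\Cl>>CC[C:9]1=C[CH+:2][CH2:3][C@@H:8]1Cl`? As drawn, from left to right, this step is a 4 pi electrocyclic ring closure of a pentadienyl cation.

C3-C8 forms, and it is the only new bond between atoms that are unbonded in the reactant. C3-C2 drops to a single bond. C9-C8 drops to a single bond. No bond breaks outright.

What is the reactant? It is an open chain of five carbons with one positive charge, drawn on the unlabelled carbon in the middle of the chain. That middle carbon bears one hydrogen and links C2 to C9. C2 also bears one hydrogen.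

What sits at the two ends of the chain, where the new bond has to form? C3 is a bare methylene end, joined to C2 by a double bond. C8 bears one hydrogen and a chlorine atom, and it is joined to C9 by a double bond. C9 carries the ethyl group. Across the C9-C8 double bond, as drawn, the ethyl group and the chlorine stand on the same side, and the hydrogen of C8 stands on the side of the middle carbon.

What is new in the product? `CC[C:9]1=C[CH+:2][CH2:3][C@@H:8]1Cl` holds a five-membered ring of C3, C8, C9, the unlabelled carbon and C2. C3 is now a ring methylene. C8 is a stereocentre bearing its hydrogen and the chlorine. The double bond is drawn from C9 to the unlabelled carbon, with the ethyl group on C9 and the positive charge on C2.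

Counted from the reactant at its lowest located minimum: electronic energies, gas phase, geometries from B3LYP-D3(BJ)/def2-SVP throughout. +0.3 kcal/mol: by so much this step's barrier moves from B3LYP-D3(BJ)/def2-SVP, 12.7 kcal/mol, to B3LYP-D3(BJ)/def2-TZVP, 13.0 kcal/mol. Over 87 steps of the class, computed alike, that change has a median of +0.1 kcal/mol; its middle eight tenths run from -0.8 kcal/mol to +0.4 kcal/mol: this step lies inside that span. Between B3LYP-D3(BJ)/def2-SVP and B3LYP-D3(BJ)/def2-TZVP the class's median move is small, +0.1 kcal/mol: on a next step of this class computed alike it is the allowance that counts: 0.9 kcal/mol around the barrier at B3LYP-D3(BJ)/def2-SVP with the median added, as in eight of ten or more of these steps. For this step the sum is 12.8 kcal/mol and the barrier at B3LYP-D3(BJ)/def2-TZVP 13.0 kcal/mol: 0.2 kcal/mol apart, within the allowance; taken as it is, the barrier at B3LYP-D3(BJ)/def2-SVP misses that at B3LYP-D3(BJ)/def2-TZVP by 0.3 kcal/mol; this step is one of the 87 steps counted.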